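The diene `CS(=O)(=O)[C:2]([CH:4]=[CH2:7])=[CH2:5]` carries a methyl sulfonyl group on C2, an inner carbon of its four-carbon chain. C5 is the methylene end bonded directly to C2. C7 is the other methylene end, bonded to C4, and C4 is the neighbour of C2. The aldehyde `COC(=O)OC[CH:8]=[O:3]` offers C8 and O3 as its reacting pair, and C8 carries a methylene group that leads on to the carbonate.

These two molecules can join in two ways. The para way, drawn as `CS(=O)(=O)[C:2]([CH:4]=[CH2:7])=[CH2:5].COC(=O)OC[CH:8]=[O:3]>>COC(=O)OC[C@@H:8]1[CH2:7][CH:4]=[C:2](S(C)(=O)=O)[CH2:5][O:3]1`, forms C7-C8 and C5-O3. The meta way, drawn as `CS(=O)(=O)[C:2]([CH:4]=[CH2:7])=[CH2:5].COC(=O)OC[CH:8]=[O:3]>>COC(=O)OC[C@H:8]1[CH2:5][C:2](S(C)(=O)=O)=[CH:4][CH2:7][O:3]1`, forms C5-C8 and C7-O3. In both, C8-O3 drops to a single bond, C2-C5 and C4-C7 drop to single bonds, and C2-C4 rises to a double bond. Both ways end in a six-membered ring holding one oxygen. Each way goes by two names, endo and exo, which gives four paths from the same starting structures: endo para, exo para, endo meta and exo meta.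

The forecaster reasoned that the sulfonyl group on C2 would leave the diene electron-poor and that O3 should act as the nucleophilic end. The forecaster reasoned that C5 would be the most electrophilic diene end because attack there should place negative character on the sulfonyl-bearing carbon. The forecaster reasoned that attack at C7 would put the charge on C4, a much poorer arrangement. The forecaster expected that both para paths would lie below both meta paths. The forecaster expected that endo para would lie slightly below exo para because the carbonate chain should interact favourably with the sulfonyl region. The forecaster reasoned that an endo substituent would be pushed against the sulfonyl group next to C5 and that exo meta should lie below endo meta.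

Unless the sentence names something else, read every energy as electronic energy at ωB97M-V/def2-TZVP on geometries from B3LYP-D3(BJ)/def2-SVP in the gas phase and every barrier as measured from the separated molecules. The blind forecast that the barriers would rise in the order the endo para path, the exo para path, the exo meta path and the endo meta path does not hold: in rising order of the barrier in electronic energy above the separated molecules at ωB97M-V/def2-TZVP//B3LYP-D3(BJ)/def2-SVP in the gas phase: the endo para path, 18.3 kcal/mol; the exo para path, 20.4 kcal/mol, and the endo meta path, 21.2 kcal/mol, about the same; the exo meta path, 24.1 kcal/mol.

How far has each path come at its saddle point, where the reacting atoms form a ring of six atoms? The bond orders are of Wiberg's kind, in the IAO basis, at B3LYP-D3(BJ)/def2-SVP. The endo para structure comes first: C7-C8 has made 43% of its change in bond order at the transition state of the endo para path, and C5-O3 has made 37% of its change in bond order. The same structure has a synchronicity of 0.91 at the transition state of the endo para path, and the transition state of the endo para path is early.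

The exo para structure forms the same two bonds: C7-C8 has made 46% of its change in bond order at the transition state of the exo para path, and C5-O3 has made 39% of its change in bond order. That saddle point has a synchronicity of 0.92 at the transition state of the exo para path, and the transition state of the exo para path is central.

On the meta side the bonds in question are C5-C8 and C7-O3: C5-C8 has made 45% of its change in bond order at the transition state of the endo meta path, and C7-O3 has made 37% of its change in bond order. The endo structure carries a synchronicity of 0.90 at the transition state of the endo meta path, and the transition state of the endo meta path is central. For the remaining structure, C5-C8 has made 45% of its change in bond order at the transition state of the exo meta path, and C7-O3 has made 40% of its change in bond order. It shows a synchronicity of 0.94 at the transition state of the exo meta path, and the transition state of the exo meta path is central.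

Now the comparison of the paths. Within the para pair, the endo para path is favoured over the exo para path, of the paths computed, and the barrier in electronic energy above the separated molecules at ωB97M-V/def2-TZVP//B3LYP-D3(BJ)/def2-SVP in the gas phase of the endo para path lies 2.1 kcal/mol below that of the exo para path. Between the two endo paths, the barrier in electronic energy above the separated molecules at ωB97M-V/def2-TZVP//B3LYP-D3(BJ)/def2-SVP in the gas phase of the endo meta path lies 2.9 kcal/mol above that of the endo para path. The four paths spread over a range of 5.8 kcal/mol between the lowest and the highest value of the barrier in electronic energy above the separated molecules at ωB97M-V/def2-TZVP//B3LYP-D3(BJ)/def2-SVP in the gas phase in the series.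

Beyond the saddle points stand the two ring products, the para ring `COC(=O)OC[C@@H]1CC=C(S(C)(=O)=O)CO1` and the meta ring `COC(=O)OC[C@H]1CC(S(C)(=O)=O)=CCO1`. The endo para path comes to a reaction energy of -32.7 kcal/mol in electronic energy between the separate, relaxed molecules of the two sides at ωB97M-V/def2-TZVP//B3LYP-D3(BJ)/def2-SVP in the gas phase on the endo para path. The exo para path comes to a reaction energy of -31.7 kcal/mol in electronic energy between the separate, relaxed molecules of the two sides at ωB97M-V/def2-TZVP//B3LYP-D3(BJ)/def2-SVP in the gas phase on the exo para path. The endo meta path has a reaction energy of -33.7 kcal/mol in electronic energy between the separate, relaxed molecules of the two sides at ωB97M-V/def2-TZVP//B3LYP-D3(BJ)/def2-SVP in the gas phase on the endo meta path. The exo meta path has a reaction energy of -33.7 kcal/mol in electronic energy between the separate, relaxed molecules of the two sides at ωB97M-V/def2-TZVP//B3LYP-D3(BJ)/def2-SVP in the gas phase on the exo meta path.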